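How high is the barrier of the step `C1C[C@H](CNC(c2ccc(cc2)F)=O)[N:5](CCC)C1.C[CH2:6][Br:3]>>CCC[N@@+:5]1([CH2:6]C)CCC[C@@H]1CNC(=O)c1ccc(F)cc1.[Br-:3]`, and how long are N5-C6 and C6-Br3 at its transition state?

The forecaster thought that the two neutral partners would become a charge-separated pair. It reasoned that N5 would attack C6 from the backside and expel bromide. The change drawn is an SN2 attack on an alkyl halide by a tertiary amine. In the substrate N5 is a ring atom and bears a propyl group. The ring carbon beside N5 carries the side chain with the amide group and the fluorinated aryl ring. In the bromoethane C6 carries Br3 and a methyl group.

The forecaster expected the transition state to lie late, since considerable charge transfer should be needed before the structure turns over. It judged N5 to be a fairly basic trialkyl nitrogen and expected that to help. It expected the propyl group and the substituted ring carbon beside N5 to raise the barrier. It expected the methyl group on C6 to do the same. Bromide was thought to be a good leaving group, which should lower the barrier. The forecaster thought that the amide hydrogen and the polarised aryl hydrogens could offer the departing bromide some stabilisation. It expected only a partial gain, since the tether should reach the bromine only in part. The forecaster concluded that the barrier should be set by these opposing factors. It expected C6-Br3 to be stretched well beyond its normal length at the transition state. It expected N5-C6 to be fairly short there, which would reflect a late, product-like structure.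

OrbMol v2 (a neural network potential) provided the coordinates and energies. Barriers count from the complex of both partners, as gas-phase free energy (298 K, 1 atm, Grimme's treatment of low modes), where nothing else is named. The calculation finds a barrier of 30.6 kcal/mol; the blind forecast of 25.0 kcal/mol for the barrier turned out 5.6 kcal/mol too low. One initial conformer stands behind the barrier.

What remains is the geometry of the two changing bonds. GFN2-xTB yielded charges and Wiberg bond orders. The computed structure carries N5-C6 with a bond order of 0.29 in the transition structure and C6-Br3 with a bond order of 0.56. These bond orders put the transition state earlier than the forecaster expected.

C6-Br3 is the bond that breaks. The bromoethane has C6-Br3 of length 1.96 Å at the reactant end. Next comes C6-Br3 measuring 2.50 Å at the saddle point; the forecast of 2.55 Å for C6-Br3 was 0.05 Å too long.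

N5-C6 is the bond that forms. The product has N5-C6 of length 1.52 Å at the path's product end. The computed geometry shows N5-C6 at 2.12 Å at the saddle; the guess of 2.02 Å for N5-C6 ended up 0.10 Å too short. The potential was built to copy ωB97M-V/def2-TZVPD.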